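`O=[C:1]=[CH:8]F.C1CC1[CH:4]=[O:2]>>O=[C:1]1[C@H:8](F)[C@@H:4](C2CC2)[O:2]1`

`O=[C:1]=[CH:8]Br.C1CC1[CH:4]=[O:2]>>O=[C:1]1[C@@H:8](Br)[C@H:4](C2CC2)[O:2]1`

The pair shown is made of two reactions of a single class: from left to right as drawn, a [2+2] cycloaddition of a ketene with a carbonyl compound to a beta-lactone each time.

The single change between the two structures is the halogen on C8: fluorine in the fluoro member, bromine in the bromo member. The left-hand side of each reaction holds two separate molecules. One is a ketene, in which C1 carries the terminal oxygen and is double-bonded to C8, and C8 bears the halogen and one hydrogen. The other is an aldehyde, in which C4 is double-bonded to O2 and bears a cyclopropyl ring. The right-hand side holds one molecule, a beta-lactone with a four-membered ring. For both members, two new bonds stand on the right-hand side, C8-C4 and C1-O2, and the C8-C1 and C4-O2 double bonds each drop to a single bond. On both sides the halogen is bonded directly to C8, an atom whose bonds change.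

Reactants and products keep the structures optimised at B3LYP-D3(BJ)/def2-SVP, at whichever level their energy is computed; right-hand side less left-hand side, taken between the separate, relaxed molecules of the two sides: that is either member's reaction energy; a difference of 1.0 kcal/mol or less is too close to call; above that, the lower reaction energy is the more negative or less positive one; neither the kind of energy nor the medium changes: each number is an electronic reaction energy in the gas phase.

At B3LYP-D3(BJ)/def2-SVP the fluoro member shows a reaction energy of -41.4 kcal/mol, the bromo member one of -33.3 kcal/mol: the fluoro member is lower in reaction energy by 8.1 kcal/mol.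

The fluoro member's reaction energy at B3LYP-D3(BJ)/def2-TZVP amounts to -35.6 kcal/mol, the bromo member's to -27.9 kcal/mol; the two differ by 7.7 kcal/mol, with the fluoro member the lower.

The difference, the bromo member's reaction energy less the fluoro member's, is what a formal exchange would cost or give: the bromo member's reaction forwards together with the fluoro member's backwards.

The fluoro member's reaction energy shifts by +5.8 kcal/mol between B3LYP-D3(BJ)/def2-SVP and B3LYP-D3(BJ)/def2-TZVP; the bromo member's shifts by +5.4 kcal/mol; with its sign, the difference is +8.1 kcal/mol before and +7.7 kcal/mol after the change, 0.4 kcal/mol apart.

In this class, where 461 pairs of 357 reactions are counted, a pair's difference changes by a median of 0.4 kcal/mol, against 6.2 kcal/mol for a reaction energy alone, both as sizes; in eight pairs out of ten the change is 1.1 kcal/mol or less; a lower member is named at B3LYP-D3(BJ)/def2-SVP in 393 pairs; at B3LYP-D3(BJ)/def2-TZVP that member stays lower in 382, gives way in none, and the call is too close in 11; this pair is part of that count.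

Looking ahead to the next pair of this class, take the difference as it stands at B3LYP-D3(BJ)/def2-SVP and use that value at B3LYP-D3(BJ)/def2-TZVP: eight pairs out of ten stay within 1.1 kcal/mol; the lower member stays the lower in 382 of 393 pairs that can be ranked; one reaction energy alone shifts by 6.2 kcal/mol in the median, at least double the 0.4 kcal/mol of a difference; the counts compare one setting with the other and give no verdict on either level.

For this pair the rule is off by 0.4 kcal/mol, a miss within the 1.1 kcal/mol that covers eight pairs in ten; the ranking is the same both times: the fluoro member lies lower at B3LYP-D3(BJ)/def2-SVP and at B3LYP-D3(BJ)/def2-TZVP.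

How often such an estimate holds was counted on some computed cases of the class; for further cases it may hold less often.

B3LYP-D3(BJ)/def2-TZVP puts the reaction energies too high: on the same geometries ωB97M-V/def2-TZVP gives -42.7 kcal/mol for the fluoro member and -34.4 kcal/mol for the bromo member.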